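The case discussed here begins from `[H]/N=[CH:8]\[CH2:3][CH:2](O)[CH:9]=O`, a short open chain whose reacting carbons each carry something different. C8 is the carbon of an imine group, C9 is the carbon of a formyl group, C2 holds both the formyl group and a hydroxyl group, and C3 is a methylene between C2 and C8.

The step as drawn is `[H]/N=[CH:8]\[CH2:3][CH:2](O)[CH:9]=O>>O[CH:2]=[CH2:3].[H]/N=[CH:8]\[CH:9]=O`. Read from the formyl group, C9 leaves C2 and arrives at C8. One bond forms, C9-C8, in the same step in which two bonds break, C2-C9 and C3-C8. C2-C3 rises to a double bond, and the chain ends as two molecules, `C=CO` and `[H]/N=C\C=O`. The hydroxyl oxygen, the imine nitrogen and the formyl oxygen all stay on their carbons.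

At the saddle point the reacting atoms C2, C3, C8 and C9 form a ring of four atoms. That saddle point and the minima on both sides were optimised at B3LYP-D3(BJ)/def2-SVP in the gas phase. Three further levels, B3LYP/def2-SVP, M06-2X/def2-TZVP and ωB97M-V/def2-TZVP, are single points on those structures.

A barrier for this step is always a barrier at some level, and two questions stand open. How high is the barrier at each of these levels? And how far does the number differ from the level of the geometry?

What follows is electronic energy at B3LYP-D3(BJ)/def2-SVP in the gas phase wherever nothing else is named, with each barrier counted from the minimum at the reactant end of the path. At the geometry's own level the step has to cross an 82.9 kcal/mol barrier in electronic energy above the minimum at the reactant end of the path at B3LYP-D3(BJ)/def2-SVP in the gas phase. The first single point gives an 83.3 kcal/mol barrier in electronic energy above the minimum at the reactant end of the path at B3LYP/def2-SVP//B3LYP-D3(BJ)/def2-SVP in the gas phase. The next one shows an 83.1 kcal/mol barrier in electronic energy above the minimum at the reactant end of the path at M06-2X/def2-TZVP//B3LYP-D3(BJ)/def2-SVP in the gas phase. The remaining single point yields an 84.7 kcal/mol barrier in electronic energy above the minimum at the reactant end of the path at ωB97M-V/def2-TZVP//B3LYP-D3(BJ)/def2-SVP in the gas phase.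

What separates the two ends of the path? The geometry's own level assigns a 16.9 kcal/mol reaction energy in electronic energy between the minima at the two ends of the path at B3LYP-D3(BJ)/def2-SVP in the gas phase. The first single point gives a 15.0 kcal/mol reaction energy in electronic energy between the minima at the two ends of the path at B3LYP/def2-SVP//B3LYP-D3(BJ)/def2-SVP in the gas phase. The next one shows a 19.2 kcal/mol reaction energy in electronic energy between the minima at the two ends of the path at M06-2X/def2-TZVP//B3LYP-D3(BJ)/def2-SVP in the gas phase. The remaining single point yields a 19.4 kcal/mol reaction energy in electronic energy between the minima at the two ends of the path at ωB97M-V/def2-TZVP//B3LYP-D3(BJ)/def2-SVP in the gas phase.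

What this case can show is limited to this one saddle point and these four levels. How large, then, is each shift against the level of the geometry? In electronic energy in the gas phase, the change from B3LYP-D3(BJ)/def2-SVP to B3LYP/def2-SVP//B3LYP-D3(BJ)/def2-SVP moves the barrier, counted from the minimum at the reactant end of the path, by 0.4 kcal/mol, which counts as about the same. Next, in electronic energy in the gas phase, the change from B3LYP-D3(BJ)/def2-SVP to M06-2X/def2-TZVP//B3LYP-D3(BJ)/def2-SVP moves the barrier, counted from the minimum at the reactant end of the path, by 0.2 kcal/mol, which counts as about the same. Finally, in electronic energy in the gas phase, the change from B3LYP-D3(BJ)/def2-SVP to ωB97M-V/def2-TZVP//B3LYP-D3(BJ)/def2-SVP raises the barrier, counted from the minimum at the reactant end of the path, by 1.8 kcal/mol.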